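On the left of `CC[C:5]#[N+:1][CH2-:7].C[C:2]#[C:3]c1cc(F)cc(F)c1>>CC[C:5]1=[N:1][CH2:7][C:3](c2cc(F)cc(F)c2)=[C:2]1C`, an ethyl group sits on C5 and C7 is a methylene end, both attached to N1, which bears the positive formal charge while C7 bears the negative one. In the other partner a methyl group sits on C2, and a phenyl ring with two fluorine atoms sits on C3.

Which bonds change? C5-C2 forms, and C7-C3 forms. C2-C3 and N1-C5, triple on the left, are drawn double on the right. The product holds a five-membered ring. As drawn, from left to right, this step is a 1,3-dipolar cycloaddition of a nitrile ylide to an alkyne.

What should such a step cost? The forecaster reasoned that the main cost would be the distortion needed to bend the linear dipole and the alkyne toward each other. The forecaster judged the alkyne to be neither activated nor electron-poor, and it expected a barrier above that of an activated partner. It thought the two fluorines would make the aryl ring mildly withdrawing, which would help the attack of C7 on C3 a little, but it mistook the site, since such a ring makes the far alkyne carbon, C2, the more electrophilic one.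

And what should the step release? The forecaster reasoned that a high-energy dipole becoming an ordinary imine would make the reaction energy negative.

How high is the climb? Unless something else is named, an energy here is an electronic energy at ωB97M-V/def2-TZVP on geometries from B3LYP-D3(BJ)/def2-SVP in the gas phase, and a barrier is counted from the complex of the two partners. The calculation finds a 13.1 kcal/mol barrier in electronic energy above the complex of the two partners at ωB97M-V/def2-TZVP//B3LYP-D3(BJ)/def2-SVP in the gas phase. Concerning this height, the blind forecast of 11.0 kcal/mol for the barrier in electronic energy above the complex of the two partners at ωB97M-V/def2-TZVP//B3LYP-D3(BJ)/def2-SVP in the gas phase lies 2.1 kcal/mol under the calculated value.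

What happens to that figure as the kind of energy changes? The first correction brings a 13.1 kcal/mol barrier in electronic energy with zero-point energy above the complex of the two partners at ωB97M-V/def2-TZVP//B3LYP-D3(BJ)/def2-SVP in the gas phase. The next kind of energy yields a 12.3 kcal/mol barrier in enthalpy above the complex of the two partners at ωB97M-V/def2-TZVP//B3LYP-D3(BJ)/def2-SVP in the gas phase.

The quantity that governs the rate of a step is the difference between the saddle point and the species it is counted from, taken at a given temperature. Here the saddle point stands at a 15.4 kcal/mol barrier in free energy (harmonic, 1 atm) above the complex of the two partners at ωB97M-V/def2-TZVP//B3LYP-D3(BJ)/def2-SVP in the gas phase. Another treatment of the low modes yields a 14.3 kcal/mol barrier in free energy (low modes after Grimme, 1 atm) above the complex of the two partners at ωB97M-V/def2-TZVP//B3LYP-D3(BJ)/def2-SVP in the gas phase. A change of standard state brings a 15.4 kcal/mol barrier in free energy (harmonic, 1 M) above the complex of the two partners at ωB97M-V/def2-TZVP//B3LYP-D3(BJ)/def2-SVP in the gas phase. The remaining combination is a 14.3 kcal/mol barrier in free energy (low modes after Grimme, 1 M) above the complex of the two partners at ωB97M-V/def2-TZVP//B3LYP-D3(BJ)/def2-SVP in the gas phase.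

What does the choice of method do to the bare barrier? With the saddle point and the minima on both sides kept as optimised at B3LYP-D3(BJ)/def2-SVP, the barrier in electronic energy above the complex of the two partners in the gas phase comes to 11.5 kcal/mol at B3LYP-D3(BJ)/def2-SVP, 11.8 kcal/mol at B3LYP/6-31G(d), 11.1 kcal/mol at B3LYP-D3(BJ)/6-31G(d), 10.0 kcal/mol at PBE0-D3(BJ)/def2-SVP and 13.1 kcal/mol at ωB97M-V/def2-TZVP. In electronic energy in the gas phase, the change from B3LYP-D3(BJ)/def2-SVP to B3LYP/6-31G(d)//B3LYP-D3(BJ)/def2-SVP moves the barrier, counted from the complex of the two partners, by 0.3 kcal/mol, which counts as about the same. In electronic energy in the gas phase, the change from B3LYP-D3(BJ)/def2-SVP to B3LYP-D3(BJ)/6-31G(d)//B3LYP-D3(BJ)/def2-SVP moves the barrier, counted from the complex of the two partners, by 0.4 kcal/mol, which counts as about the same. In electronic energy in the gas phase, the change from B3LYP-D3(BJ)/def2-SVP to PBE0-D3(BJ)/def2-SVP//B3LYP-D3(BJ)/def2-SVP lowers the barrier, counted from the complex of the two partners, by 1.5 kcal/mol.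

And a surrounding medium? Going from the gas phase to a conductor-like polarizable continuum model of acetonitrile at B3LYP-D3(BJ)/def2-SVP, in electronic energy, moves the barrier, counted from the complex of the two partners, by 0.0 kcal/mol, which counts as about the same. Going from the gas phase to the SMD (solvation model based on density) continuum model of acetonitrile at B3LYP-D3(BJ)/def2-SVP, in electronic energy, moves the barrier, counted from the complex of the two partners, by 0.1 kcal/mol, which counts as about the same. Going from the gas phase to a conductor-like polarizable continuum model of toluene at B3LYP-D3(BJ)/def2-SVP, in electronic energy, moves the barrier, counted from the complex of the two partners, by 0.0 kcal/mol, which counts as about the same. Going from the gas phase to the SMD (solvation model based on density) continuum model of toluene at B3LYP-D3(BJ)/def2-SVP, in electronic energy, moves the barrier, counted from the complex of the two partners, by 0.0 kcal/mol, which counts as about the same.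

Where does the step lead? The geometry's own level gives a reaction energy in electronic energy between the minima at the two ends of the path at B3LYP-D3(BJ)/def2-SVP in the gas phase that comes to -84.8 kcal/mol. The step ends with a reaction energy in electronic energy between the minima at the two ends of the path at ωB97M-V/def2-TZVP//B3LYP-D3(BJ)/def2-SVP in the gas phase that comes to -90.3 kcal/mol. The blind forecast of -68.0 kcal/mol for the reaction energy in electronic energy between the minima at the two ends of the path at ωB97M-V/def2-TZVP//B3LYP-D3(BJ)/def2-SVP in the gas phase lies 22.3 kcal/mol over the calculated value.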